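How far along its path does the saddle point of the step `C[C:7](=O)[O:6]/[C:4](C)=[CH:1]\[C:9](c1ccc(Br)cc1)=[O:8]>>C[C:7](=O)[O:8]/[C:9](c1ccc(Br)cc1)=[CH:1]\[C:4](C)=[O:6]` lie, and where does that place this step among those of its class?

O8-C7 has to form and O6-C7 has to break. These two bonds carry the acetyl group from one oxygen to the other, and four further bonds change their order in the same step. As drawn, from left to right, this step is a 1,5-shift of an acyl group between the two oxygens of an enol ester of a 1,3-dicarbonyl compound.

In the reactant the acetyl group stands on O6. C7 carries a methyl group and a carbonyl oxygen, and O6 is its ester oxygen. O6 is bonded to C4, which bears a methyl group and is joined by a double bond to C1. C1 bears one hydrogen and is joined to C9. C9 is a ketone carbon: it carries O8 as its carbonyl oxygen and a para-bromophenyl group. As drawn, O6 and C9 stand on the same side of the C1-C4 double bond.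

In the product the acetyl group stands on O8, and the chain O8, C9, C1, C4, O6 has exchanged its roles from end to end. C9-C1 rises to a double bond. C4-O6 rises to a double bond. O8-C9 drops to a single bond. C1-C4 drops to a single bond. C9 now carries the ester oxygen O8 and the para-bromophenyl group. C4 is now the ketone carbon, with O6 as its carbonyl oxygen and its methyl group still in place. As drawn, O8 and C4 stand on the same side of the C9-C1 double bond.

As for what the reacting atoms bear, C7 keeps its methyl group and its carbonyl oxygen at both ends of the step. The two carbons that hold the oxygens differ: C4 bears a methyl group and C9 bears the para-bromophenyl group. C1, between them, bears its one hydrogen. Reactant and product are isomers, and they differ in which of the two oxygens holds the acetyl group.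

Energies are electronic, at B3LYP-D3(BJ)/def2-SVP in the gas phase, counted from the minimum at the reactant end of the path; how far a bond has come means the share made of its change in Wiberg bond order between the path's two ends. 12.0 kcal/mol is the barrier, +0.3 kcal/mol the reaction energy. The saddle point in numbers: O8-C7 1.74 Å (bond order 0.47) and O6-C7 1.74 Å (bond order 0.47). At the saddle point the two forming and breaking bonds have come 50% of their way on the mean; its class, 73 steps computed alike, has a median of 50%, with eight of ten from 49% to 51%: this step lies at that median. These steps split at their median reaction energy, +0.3 kcal/mol: the half with the lower reaction energies has its saddle points at a median of 50%, the other half at 51%: in this class the two halves do not part clearly; this step is of the half with the lower reaction energies. Beside two other classes computed alike, from the most downhill on, each with its median reaction energy and the median of how far the bonds have come at its saddle points: 78 steps of the kind a Diels-Alder reaction with an alkyne as the dienophile: -54.9 kcal/mol, 29%; 53 steps of the kind a [2+2] cycloaddition of a ketene with an alkene to a cyclobutanone: -28.4 kcal/mol, 41%; this step's own class, 73 steps: +0.3 kcal/mol, 50%.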